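`C/[CH:7]=[N:3]\C[C:2](=O)[O:8]O`

Bonds to make and break, by label: C2-N3, C7-O8 and C2-O8, plus the double bond C7-N3, in `C/[CH:7]=[N:3]\C[C:2](=O)[O:8]O>>C[C@@H:7]([N:3]1C[C:2]1=O)[O:8]O`. A carbon-nitrogen bond forms, a carbon-oxygen bond forms, a carbon-oxygen bond breaks and a carbon-nitrogen double bond becomes a single bond: this step and the other members of its class, steps that start from one molecule, taken from a public data set and computed anew, share this pattern of bonds. The sorting looks at the changing bonds and at which of them share an atom, at nothing beyond in the molecule; the members hold up to 9 non-hydrogen atoms.

The reactant is one open chain, an imine and a peroxy acid in the same molecule. C7 is the imine carbon: it bears a methyl group and one hydrogen and is double-bonded to N3. N3 carries a methylene group, and that methylene links it to C2, the carbonyl carbon of the peroxy acid. C2 bears its carbonyl oxygen and O8, and O8 bears the hydroxyl end of the peroxy group. C2-O8 breaks, which takes the peroxy group off C2, and C7-O8 forms, which puts it on C7. C2-N3 forms, and C7-N3 drops to a single bond. At the saddle point the reacting atoms C2, N3, C7 and O8 form a ring of four atoms. New in the product is a three-membered lactam ring made of N3, the methylene carbon and C2. C2 now bears N3 in place of O8, and C7 is now a stereocentre with the methyl group, a hydrogen, N3 and the hydroperoxy group on it.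

Electronic energies in the gas phase, barriers from the minimum at the reactant end of the path; both levels on geometries from B3LYP-D3(BJ)/def2-SVP. Between B3LYP-D3(BJ)/def2-SVP and ωB97M-V/def2-TZVP this step's barrier moves by -0.5 kcal/mol: from 61.8 kcal/mol to 61.3 kcal/mol. Of its class 74 steps are computed alike: for them that move has a median of +0.9 kcal/mol, and eight of ten lie between -3.3 kcal/mol and +3.1 kcal/mol: this step lies inside that span. The class moves by +0.9 kcal/mol in the median, by less than its allowance; on a single step the median may help or not; the barrier at ωB97M-V/def2-TZVP of a next step computed alike is estimated by its barrier at B3LYP-D3(BJ)/def2-SVP with the class's median added, give or take 4.2 kcal/mol: the sum lay that near in eight of ten or more of the steps counted. Taken as it is, this step's barrier at B3LYP-D3(BJ)/def2-SVP misses the one at ωB97M-V/def2-TZVP by 0.5 kcal/mol; the sum with the median, 62.7 kcal/mol, is 1.4 kcal/mol off, within the allowance; for this one step adding the median widens the miss. This step belongs to the 74 steps counted.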